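How high is the barrier when one aromatic ring turns past another? Start from the drawing, and you can estimate it yourself. `c1[c:10]([c:2]([c:6]([CH3:5])cc1C)-[n:9]1[c:8]2n(c[cH:4]1)c(CN(CCC)CC1CC1)c(C(F)(F)F)[n:1]2)[CH3:3]` The moving part is N9-C2, the bond that joins a five-membered ring of a fused bicycle to a benzene ring bearing methyl groups. The step is a turn around the bond that joins two aromatic rings, by way of the flat form. Where do the figures in this account come from? The coordinates and energies were produced by OrbMol v2, a neural network potential. Which atoms stand beside the axis? Of the four atoms beside the axis, C4 bears a hydrogen, C8 belongs to a fused ring, C10 bears a methyl group and C6 bears a methyl group.

The forecaster, shown only the drawing and the motion, reasoned that conjugation across this bond was worth little against the clash of the two ortho methyl groups, and took the start to be nearly perpendicular, with a small tilt because the two sides of the five-membered ring differed. The barrier, the forecaster thought, came from forcing the rings flat, where both methyl groups pressed on the rim at once. On one side the forecaster saw a real but modest contact between a methyl group and H4. On the other side C8 carried no hydrogen, and its outward neighbour N1, with a softer lone pair and splayed away by the fused geometry, seemed likely to cost less than a normal hydrogen contact. The forecaster added that five-membered rings opened their exterior angles, that the methyl groups could bend outward and the bond at N9 could pyramidalise a little, and that the trifluoromethyl and aminomethyl groups lay too far from the axis to matter much. All this pointed to a moderate barrier, well below that of a doubly ortho-hindered biphenyl.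

What did the calculation find? Barriers start from the starting form, in gas-phase electronic energy. The path passes through a saddle point 22.6 kcal/mol above the start. The path began from a single initial conformer. The guess for the barrier, 11.5 kcal/mol, came out 11.1 kcal/mol too low.

How far do the rings turn? The angle between the two ring planes is about 75° before the turn, 9° at the saddle point and about 75° after the turn. The guess for the twist at the start, 80°, lay about 5° too wide. Which atoms meet on the way through? At the saddle point C8 faces C10 and C4 faces C6. The torsion angle C8-N9-C2-C6 measures -171° at the saddle point. At the saddle point, where C8 meets C10, N1···H3 is down to 2.37 Å. Where C4 passes C6, the nearest approach is H4···H5 at 1.89 Å.

What happens at the axis itself? N9-C2 goes from 1.43 Å before the turn to 1.45 Å in the transition structure and to 1.43 Å after the turn. The angle C8-N9-C2 passes from 126° before the turn to 130° at the saddle and to 126° after the turn. What stands behind these figures? The potential stands in for ωB97M-V/def2-TZVPD. Where does the molecule finish? The end lies at 0.1 kcal/mol against the start, which counts as level. And what of the turn the other way? One ring is symmetric about the axis in the drawing, so a turn in the opposite sense brings equivalent atoms together; it was not computed.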